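We start at the reactant end of the path, with nothing yet changed and the whole reaction written out on the board: `C/[N+:4]([O-:8])=[CH:3]/c1cccc(Cl)c1.COC[C:7]#[CH:1]>>COC[C:7]1=[CH:1][C@H:3](c2cccc(Cl)c2)[N:4](C)[O:8]1`. Take the left-hand molecule. C3 carries one hydrogen and a chlorophenyl ring, and it is joined by a double bond to N4. N4 has a methyl group and O8 on it, and it bears the formal positive charge, while O8 bears the formal negative one. Now the right-hand molecule. It is a terminal alkyne: C1 carries the hydrogen, C7 carries the methoxymethyl group, and C1-C7 is a triple bond.

Compare the two sides of the arrow and we can read off what has to happen. Two bonds form, C3-C1 and O8-C7. C3-N4 drops to a single bond. C1-C7 is drawn as a double bond on the right-hand side. The product holds a ring of five atoms, with oxygen and nitrogen side by side in it. The chlorophenyl ring stays on C3, and the methoxymethyl group stays on C7.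

The step drawn here, read from left to right, is a 1,3-dipolar cycloaddition of a nitrone to an alkyne. The path runs in one stage.

Two conventions go on the board. Unless something else is named, barriers are counted from the complex of the two partners and given in electronic energy, in the gas phase, at B3LYP-D3(BJ)/def2-SVP. By bond order is meant the Wiberg bond order in the IAO basis.

Now we step onto the path and keep our eyes on two pairs of atoms, C3 with C1 and O8 with C7. For these two pairs, once 4% of the stretch of the path in which the bonds change lies behind, the electronic energy at B3LYP-D3(BJ)/def2-SVP in the gas phase has come to 9.4 kcal/mol above the complex of the two partners; C3-C1 measures 2.63 Å (bond order 0.06), O8-C7 measures 2.46 Å (0.07).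

We move on along the same two bonds, C3-C1 and O8-C7, toward the top. Where does the transition state lie? The transition state comes at 41% of the stretch of the path in which the bonds change. How high is that top? The calculation returns a barrier of 18.1 kcal/mol in electronic energy above the complex of the two partners at B3LYP-D3(BJ)/def2-SVP in the gas phase. Beside that stands a barrier of 19.7 kcal/mol in electronic energy above the complex of the two partners at ωB97M-V/def2-TZVP//B3LYP-D3(BJ)/def2-SVP in the gas phase.

How far have the two forming bonds come there? At the transition state the two forming bonds stand, on average, at 33% of their change in bond order; under 40% counts as early and over 60% as late, so it is early; the per cent of the stretch measures something else, the place on the way. The atoms to read at this place are again C3 with C1 and O8 with C7: once 41% of the stretch of the path in which the bonds change lies behind, the electronic energy at B3LYP-D3(BJ)/def2-SVP in the gas phase has come to 18.1 kcal/mol above the complex of the two partners; C3-C1 measures 2.17 Å (bond order 0.35), O8-C7 measures 2.09 Å (0.32).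

At 41% of that stretch the path is not yet at its end: the energy there lies 55.0 kcal/mol above the minimum at the product end of the path. For the step as a whole we note a reaction energy that comes to -36.9 kcal/mol in electronic energy between the minima at the two ends of the path at B3LYP-D3(BJ)/def2-SVP in the gas phase.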